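`C[C:1](=O)[CH:8](C)[NH:6][NH:9]C`

A: Begin with the ring in which the bonds change. At the saddle point the reacting atoms C1, C8, N6, N9 and H9 form a ring of five atoms. The starting molecule is `C[C:1](=O)[CH:8](C)[NH:6][NH:9]C`, and the whole step is `C[C:1](=O)[CH:8](C)[NH:6][NH:9]C>>C/[N:9]=[NH+:6]\[CH-:8]C.C[CH:1]=O`.

B: Walk me round that ring.

A: C1 is the carbonyl carbon of the acetyl group, and it is bonded to C8. C8 carries a methyl group and N6. N6 is bonded to N9, which carries a methyl group and H9. In this step C8-C1 breaks, N9-H9 breaks and C1-H9 forms. The hydrogen passes from N9 to the carbonyl carbon.

B: So the acetyl group leaves with H9 as `CC=O`. What remains?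

A: The three-atom chain C8, N6, N9, drawn as `C/[N:9]=[NH+:6]\[CH-:8]C`, with a formal negative charge on C8 and a formal positive charge on N6. In the drawing N6-N9 rises to a double bond.

B: One molecule becomes two. Now the energies. What are they counted from, and where do the structures come from?

A: For everything I quote, barriers are counted from the minimum at the reactant end of the path; unless something else is named they are given in electronic energy, in the gas phase, at B3LYP-D3(BJ)/def2-SVP.

B: Then my questions. How high is the barrier there? What do the other levels give on the same structures? Take them by name, one after another.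

A: In that order, keeping the structures of the saddle point and of the minima on both sides as B3LYP-D3(BJ)/def2-SVP gave them, the barrier in electronic energy above the minimum at the reactant end of the path in the gas phase is 59.7 kcal/mol at B3LYP-D3(BJ)/def2-SVP, 60.9 kcal/mol at B3LYP/def2-SVP, 68.2 kcal/mol at M06-2X/def2-TZVP and 68.0 kcal/mol at ωB97M-V/def2-TZVP.

B: And the reaction energy, in the same order?

A: The geometry's own level gives a 23.3 kcal/mol reaction energy in electronic energy between the minima at the two ends of the path at B3LYP-D3(BJ)/def2-SVP in the gas phase. Leaving the dispersion term out, the calculation gives a 20.4 kcal/mol reaction energy in electronic energy between the minima at the two ends of the path at B3LYP/def2-SVP//B3LYP-D3(BJ)/def2-SVP in the gas phase. Next comes a 30.1 kcal/mol reaction energy in electronic energy between the minima at the two ends of the path at M06-2X/def2-TZVP//B3LYP-D3(BJ)/def2-SVP in the gas phase. The fourth value is a 31.0 kcal/mol reaction energy in electronic energy between the minima at the two ends of the path at ωB97M-V/def2-TZVP//B3LYP-D3(BJ)/def2-SVP in the gas phase.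

B: Back to the barrier. How much does it move against the geometry's own level? The dispersion term to begin with.

A: According to the calculation, at B3LYP-D3(BJ)/def2-SVP, in electronic energy, the D3(BJ) dispersion term lowers the barrier, counted from the minimum at the reactant end of the path, by 1.2 kcal/mol.

B: And the next level?

A: Here, in electronic energy in the gas phase, the change from B3LYP-D3(BJ)/def2-SVP to M06-2X/def2-TZVP//B3LYP-D3(BJ)/def2-SVP raises the barrier, counted from the minimum at the reactant end of the path, by 8.4 kcal/mol.

B: And the one that is left?

A: For that one, in electronic energy in the gas phase, the change from B3LYP-D3(BJ)/def2-SVP to ωB97M-V/def2-TZVP//B3LYP-D3(BJ)/def2-SVP raises the barrier, counted from the minimum at the reactant end of the path, by 8.3 kcal/mol.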